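`N#CC[C:4](CC#N)=[O+:1][O-:5].N#CCC[NH2:7]`

Let us start with the bonds to be made and broken, C4-N7, O5-H7 and N7-H7, and you can read each of them off the reaction as drawn: `N#CC[C:4](CC#N)=[O+:1][O-:5].N#CCC[NH2:7]>>N#CCC[NH:7][C:4](CC#N)(CC#N)[O:1][OH:5]`. As drawn, from left to right, this step is an addition of an N-H bond across a carbonyl oxide. What do you have on the left? One molecule is the carbonyl oxide: C4 carries two cyanomethyl groups and a double bond to O1, and O1, with a formal plus charge, is bonded to O5, which has a formal minus charge. The other molecule is an amine whose nitrogen, N7, bears a cyanoethyl group and two hydrogens, one of them named H7. And on the right? You find one neutral molecule, with no formal charges left. What is new in it? C4-N7 forms and joins the two molecules. N7-H7 breaks, H7 passes from N7 to O5, and O5-H7 forms. C4-O1 drops to a single bond. What does C4 carry now? It has four single bonds: to N7, to O1 and to the two cyanomethyl groups. O1 and O5 make up a hydroperoxy group on C4, and N7 is a secondary amine nitrogen with one hydrogen. A reaction energy is the difference between the separate, relaxed molecules of the two sides; one set of geometries, optimised at B3LYP-D3(BJ)/def2-SVP, serves both levels; all energies are electronic energies in the gas phase. This step's reaction energy reads -52.6 kcal/mol at B3LYP-D3(BJ)/def2-SVP and -44.8 kcal/mol at B3LYP-D3(BJ)/def2-TZVP: a shift of +7.8 kcal/mol. For this class (41 counted steps), the shift has its median at +8.1 kcal/mol; +7.1 kcal/mol to +9.2 kcal/mol holds eight of ten; among those counted, this step lies inside that span. Given a further step of the class, its reaction energy at B3LYP-D3(BJ)/def2-SVP plus 8.1 kcal/mol stands for the one at B3LYP-D3(BJ)/def2-TZVP, give or take 1.1 kcal/mol, as far as that span reaches from the median; it is the shift's spread that the margin measures: how near either level comes to the true value is another matter. Worked on this step, -52.6 kcal/mol plus 8.1 kcal/mol makes -44.5 kcal/mol, against -44.8 kcal/mol at B3LYP-D3(BJ)/def2-TZVP; the two values lie 0.3 kcal/mol apart, inside the margin; if the 8.1 kcal/mol is left out, the gap comes to 7.8 kcal/mol. On the same geometries the more reliable ωB97M-V/def2-TZVP gives this step a reaction energy of -52.5 kcal/mol.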